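In `CC[CH2:1]C[CH2:2][OH:6]>>CC[CH:1]1C[CH2:2]1.[OH2:6]`, the reactant is an unbranched alcohol of five carbons, with the hydroxyl oxygen O6 on the methylene carbon C2 and an ethyl group on C1. The steps of one class all share one pattern of changing bonds between the same elements; in this step a carbon-carbon bond forms, a hydrogen-oxygen bond forms, a carbon-hydrogen bond breaks and a carbon-oxygen bond breaks; the members are steps that start from one molecule, taken from two public data sets and computed anew. The class takes in which changing bonds share an atom and leaves out all else in a structure; in size the members go up to 10 non-hydrogen atoms. Beside the ethyl group, C1 carries two hydrogens, one of which is H1, and one methylene carbon links it to C2. C2 carries two hydrogens beside O6, and O6 carries one hydrogen of its own. The reactant has no ring and no multiple bond, and every atom is formally neutral. One molecule gives two in this step. C1-H1 breaks, and H1 passes to O6, where the new bond O6-H1 forms. C2-O6 breaks, which detaches the oxygen from the carbon chain. The new bond C2-C1 forms between the two carbons that have given up these partners. At the saddle point, C1, H1, O6 and C2 form a ring of four atoms. The hydrocarbon product, ethylcyclopropane `CC[CH:1]1C[CH2:2]1`, has a new three-membered ring of C1, C2 and the methylene carbon; C1 now bears the ethyl group and one hydrogen. The second product is water, `[OH2:6]`, made up of O6, its own hydrogen and H1. Electronic energies in the gas phase, barriers from the minimum at the reactant end of the path; both levels on geometries from B3LYP-D3(BJ)/def2-SVP. Between B3LYP-D3(BJ)/def2-SVP and ωB97M-V/def2-TZVP this step's barrier moves by +0.9 kcal/mol: from 97.2 kcal/mol to 98.1 kcal/mol. The 37 steps of its class computed alike show +2.1 kcal/mol in the median for that change, eight of ten between +0.9 kcal/mol and +3.9 kcal/mol: this step lies at the lower edge of that span. For a next step of this class computed alike, add the class's median to its barrier at B3LYP-D3(BJ)/def2-SVP and allow 1.8 kcal/mol either way for the barrier at ωB97M-V/def2-TZVP: the sum lay that near in eight of ten or more of the steps counted. Left as it stands, this step's 97.2 kcal/mol at B3LYP-D3(BJ)/def2-SVP lies 0.9 kcal/mol from its barrier at ωB97M-V/def2-TZVP; once the median is added the distance is 1.2 kcal/mol (the sum: 99.3 kcal/mol): within the allowance; for this one step adding the median widens the miss. This step is one of the 37 steps counted.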